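How does this chain come apart, and which bonds change on the way to its barrier?

Look at the drawing before anything else: `O=[N:4][CH2:9][CH2:2][CH2:5]O>>O=[N:4][CH2:5]O.[CH2:9]=[CH2:2]`. The reactant `O=NCCCO` is an unbranched chain of three methylene carbons, with a nitroso group at one end and a hydroxyl group at the other. The bonds that change in this step: a carbon-nitrogen bond forms, a carbon-carbon bond breaks, a carbon-nitrogen bond breaks and a carbon-carbon single bond becomes a double bond; the members of its class, steps that start from one molecule, drawn from two public data sets and recomputed here, share this pattern. The class takes in which changing bonds share an atom and leaves out all else in a structure; in size the members go up to 10 non-hydrogen atoms.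

Now put the labels on that chain. N4 carries the doubly bonded oxygen and is joined to C9. C9 is joined to C2, and C2 to C5. C5 bears the hydroxyl oxygen, and each of the three carbons has two hydrogens. No atom in the drawing has a formal charge.

The reacting atoms are N4, C9, C2 and C5, and the two oxygens stand directly beside the ends of that stretch, one on N4 and one on C5. N4 exchanges one carbon neighbour for another: C9-N4 breaks and C5-N4 forms. C5-C2 breaks as well. At the saddle point, N4, C9, C2 and C5 form a ring of four atoms.

Two molecules result. In `O=[N:4][CH2:5]O`, the new C5-N4 bond links a nitrogen bearing its oxygen to a carbon bearing the hydroxyl group. In ethene, `[CH2:9]=[CH2:2]`, C9-C2 rises to a double bond.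

The two barriers are taken from the minimum at the reactant end of the path; one level serves throughout, B3LYP-D3(BJ)/def2-SVP in the gas phase, for geometries and harmonic frequencies too; in this class one molecule passes through the saddle point. The energy that vibrations keep at absolute zero, the zero-point energy, differs between starting point and saddle point: that difference is added to the electronic barrier. This step's barrier: 63.8 kcal/mol in electronic energy, 61.1 kcal/mol with zero-point energy; the correction is -2.7 kcal/mol. Among 387 steps of this class the correction runs from -3.4 kcal/mol to -1.6 kcal/mol in four cases of five, with -2.6 kcal/mol as its median; the step told here lies inside that range. A margin of 1.0 kcal/mol around the electronic barrier less 2.6 kcal/mol took in at least four in five of these steps: keep it for a further step. The rule's answer for this step is 61.2 kcal/mol, the calculated barrier 61.1 kcal/mol; they part by 0.1 kcal/mol: inside the margin.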